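`C/[N+:5]([CH2-:1])=[CH:9]/[C:7](C)=[O:3].C[Se][CH:6]=[CH2:10]>>C[Se][C@@H:6]1[CH2:1][N:5](C)[C@H:9]([C:7](C)=[O:3])[CH2:10]1`

`C/[N+:5]([CH2-:1])=[CH:9]/C.C[Se][CH:6]=[CH2:10]>>C[Se][C@H:6]1[CH2:1][N:5](C)[C@@H:9](C)[CH2:10]1`

One class holds both reactions shown: taken from left to right as drawn, either one is a 1,3-dipolar cycloaddition of an azomethine ylide to an alkene.

The acetyl member and the methyl member share their alkene on the left-hand side: a methylseleno group on C6 and a double bond between C6 and C10. Their other left-hand molecules share a framework as well: a methylene end, C1, with a formal negative charge, bonded to N5, which has a formal positive charge, a methyl group and a double bond to C9. The right-hand side of each reaction is a single molecule, a saturated five-membered ring of C1, N5, C9, C10 and C6 with no formal charges. C9-C10 and C1-C6 form, and these two bonds are absent from the left-hand side. No connection between two atoms is lost outright: C10-C6 drops to a single bond, and the link between C9 and N5, double on the left, is single on the right. The group that is changed stands on C9. In the acetyl member it is an acetyl group, attached through its carbonyl carbon C7, with O3 as the carbonyl oxygen; in the methyl member it is a methyl group. On each side of both reactions this group is bonded directly to C9, an atom whose bonds change.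

Both reaction energies are defined alike: the difference between the separate, relaxed molecules of the two sides, with the left-hand side subtracted; the four numbers rest on the structures optimised at B3LYP-D3(BJ)/def2-SVP; lower means further towards the negative; at 1.0 kcal/mol or less apart, two reaction energies are too close to call; only the level changes; the reaction energies stay electronic and in the gas phase. The acetyl member's reaction energy at B3LYP-D3(BJ)/def2-SVP amounts to -50.1 kcal/mol, the methyl member's to -67.2 kcal/mol: the methyl member is lower in reaction energy by 17.1 kcal/mol. At B3LYP-D3(BJ)/def2-TZVP the acetyl member shows a reaction energy of -42.5 kcal/mol, the methyl member one of -59.7 kcal/mol: a difference of 17.2 kcal/mol, and the methyl member lies lower. Run the methyl member's reaction forwards and the acetyl member's backwards, on paper: the energy of that exchange is the methyl member's reaction energy less the acetyl member's. On going from B3LYP-D3(BJ)/def2-SVP to B3LYP-D3(BJ)/def2-TZVP the reaction energy of the acetyl member shifts by +7.6 kcal/mol, the one of the methyl member by +7.5 kcal/mol; that takes the difference from -17.1 kcal/mol to -17.2 kcal/mol: a change of 0.1 kcal/mol. In this class, where 381 pairs of 354 reactions are counted, one reaction energy shifts by 6.7 kcal/mol and a pair's difference by 0.5 kcal/mol (median sizes); in eight pairs out of ten the difference changes by 1.1 kcal/mol at most; of 298 pairs with a lower member at B3LYP-D3(BJ)/def2-SVP, that member is still the lower at B3LYP-D3(BJ)/def2-TZVP in 260, the other one in none, and the call is too close in 38; this pair is part of that count. If the pair is a new one of this class, carry the difference at B3LYP-D3(BJ)/def2-SVP over unchanged; eight times out of ten the difference at B3LYP-D3(BJ)/def2-TZVP lies within 1.1 kcal/mol of that; of the 298 ranked pairs the ranking survives in 260; for a single reaction energy the median shift is 6.7 kcal/mol, two times the difference's 0.5 kcal/mol or more; whether either level is right in itself, these counts do not say. Carried over unchanged, this pair's difference would be off by 0.1 kcal/mol, within the 1.1 kcal/mol allowed; and the methyl member keeps the lower reaction energy from B3LYP-D3(BJ)/def2-SVP to B3LYP-D3(BJ)/def2-TZVP.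

How often such an estimate holds was counted on some computed cases of the class; for further cases it may hold less often.

B3LYP-D3(BJ)/def2-TZVP puts the reaction energies too high: on the same geometries ωB97M-V/def2-TZVP gives -55.1 kcal/mol for the acetyl member and -71.5 kcal/mol for the methyl member.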